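`[CH2:5]=[NH+:7][CH2-:1].COC(=O)C[C:2](C)=[CH2:9]`

What changes from member to member along with the barrier when the group on C2 is varied in `[CH2:5]=[NH+:7][CH2-:1].COC(=O)C[C:2](C)=[CH2:9]>>COC(=O)C[C@@:2]1(C)[CH2:1][NH:7][CH2:5][CH2:9]1`?

Start with the bonds that have to be made: C5-C9 and C1-C2 both form, and nothing is drawn as breaking. In the drawing, C9-C2 drops to a single bond and C5-N7 drops to a single bond. The dipole `[CH2:5]=[NH+:7][CH2-:1]` brings its two carbon ends, C1 and C5, onto the two carbons of the alkene double bond, and the product of the reaction you wrote down is `COC(=O)C[C@:2]1(C)[CH2:9][CH2:5][NH:7][CH2:1]1`. All four members share that dipole. All four alkenes also have a methylene end at C9 and a methyl group on C2. At the transition state the reacting atoms C5, N7, C1, C2 and C9 form a ring of five atoms in each member.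

What differs is the other group on C2, and that puts the change directly on a reacting atom. C1-C2 forms at this substituted carbon, while C5-C9 forms at the methylene end. Besides `[CH2:9]=[C:2](C)CC(=O)OC`, the alkenes are `[CH2:9]=[C:2](C)C1OCCO1`, `[CH2:9]=[C:2](C)C(F)F` and `[CH2:9]=[C:2](C)CC#N`. The drawings sort them into two pairs. In the (methoxycarbonyl)methyl and cyanomethyl members, a methylene stands between C2 and the carbon of the ester or cyano group, and the carbon-oxygen double bond or carbon-nitrogen triple bond lies beyond it. In the 1,3-dioxolan-2-yl and difluoromethyl members, the carbon attached to C2 itself carries two heteroatoms: two ring oxygens in one, two fluorines in the other. Do these pairs stay apart in the energies? Which quantity moves with the barrier? Both questions are open, so let us go step by step.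

How high is each barrier? Unless something else is named, barriers are counted from the separated molecules and given in electronic energy, in the gas phase, at ωB97M-V/def2-TZVP//B3LYP-D3(BJ)/def2-SVP. The calculation opens with a -0.8 kcal/mol barrier in electronic energy above the separated molecules at ωB97M-V/def2-TZVP//B3LYP-D3(BJ)/def2-SVP in the gas phase for the (methoxycarbonyl)methyl member. Next, the barrier in electronic energy above the separated molecules at ωB97M-V/def2-TZVP//B3LYP-D3(BJ)/def2-SVP in the gas phase for the 1,3-dioxolan-2-yl member, -1.8 kcal/mol, and that for the difluoromethyl member, -2.1 kcal/mol, are about the same. The remaining alkene comes out with a -2.8 kcal/mol barrier in electronic energy above the separated molecules at ωB97M-V/def2-TZVP//B3LYP-D3(BJ)/def2-SVP in the gas phase for the cyanomethyl member. Across the four, the computed values span a range of 2.0 kcal/mol between the lowest and the highest value of the barrier in electronic energy above the separated molecules at ωB97M-V/def2-TZVP//B3LYP-D3(BJ)/def2-SVP in the gas phase in the series.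

Keep those values in view, and we will set one quantity at a time beside them. Take the reaction energy of the whole step. In rising order of the reaction energy in electronic energy between the separate, relaxed molecules of the two sides at ωB97M-V/def2-TZVP//B3LYP-D3(BJ)/def2-SVP in the gas phase: the 1,3-dioxolan-2-yl member, -75.4 kcal/mol, and the difluoromethyl member, -74.5 kcal/mol, about the same; the cyanomethyl member, -73.4 kcal/mol; the (methoxycarbonyl)methyl member, -72.3 kcal/mol.

The next questions look inside the transition state. Charges are IAO charges and bond orders are Wiberg bond orders in the IAO basis, at B3LYP-D3(BJ)/def2-SVP. Where on the path does this structure stand? The transition state is early in all four members.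

How far have the two new bonds come in each member? The two forming bonds have made 28% of their change in bond order on average at the transition state of the (methoxycarbonyl)methyl member, and the two forming bonds have made 22% of their change in bond order on average at the transition state of the 1,3-dioxolan-2-yl member. For the other two alkenes, the two forming bonds have made 20% of their change in bond order on average at the transition state of the difluoromethyl member, and the two forming bonds have made 23% of their change in bond order on average at the transition state of the cyanomethyl member.

A distance makes the same question concrete, so look at the bond forming at the methylene end. In rising order of the length of C5-C9 at the transition state: the (methoxycarbonyl)methyl member, 2.43 Å; the cyanomethyl member, 2.47 Å; the difluoromethyl member, 2.53 Å, and the 1,3-dioxolan-2-yl member, 2.54 Å, about the same.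

How evenly do the two new bonds change? The calculation assigns a synchronicity of 0.97 at the transition state of the (methoxycarbonyl)methyl member and a synchronicity of 0.94 at the transition state of the 1,3-dioxolan-2-yl member. Beside them stand a synchronicity of 0.92 at the transition state of the difluoromethyl member and a synchronicity of 0.96 at the transition state of the cyanomethyl member. Is one bond ahead of the other in the two members whose groups look least alike? C5-C9 and C1-C2 are about equally far along at the transition state of the (methoxycarbonyl)methyl member, and at the transition state of the difluoromethyl member, C5-C9 and C1-C2 are about equally far along.

Charge is the remaining quantity, and the natural place to begin is the carbon that carries the varied group. In rising order of the charge on C2 at the transition state: the difluoromethyl member, -0.05 e; the 1,3-dioxolan-2-yl member, -0.02 e, and the cyanomethyl member, -0.01 e, and the (methoxycarbonyl)methyl member, 0.00 e, about the same. The other alkene carbon completes the comparison, with the optimised structures showing C9 with a charge of -0.33 e at the transition state of the (methoxycarbonyl)methyl member and C9 with a charge of -0.31 e at the transition state of the 1,3-dioxolan-2-yl member. Alongside these come C9 with a charge of -0.30 e at the transition state of the difluoromethyl member and C9 with a charge of -0.33 e at the transition state of the cyanomethyl member.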